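Which groups sit on the reacting atoms of `COC(=O)[c:3]1c(=O)o[cH:8][cH:1][cH:5]1.C/[CH:6]=[CH:2]/C>>COC(=O)[C@@:3]12C(=O)O[C@@H:8]([CH:1]=[CH:5]1)[C@H:2](C)[C@H:6]2C`? The step drawn here, read from left to right, is a Diels-Alder reaction of a 2-pyrone with an alkene.

What does the ring partner carry at its reacting ends? The six-membered ring of `COC(=O)[c:3]1c(=O)o[cH:8][cH:1][cH:5]1` holds one oxygen atom, bonded on one side to C8 and on the other to a lactone carbonyl carbon. That carbonyl carbon is bonded to C3. C3 also bears a methyl ester group and has no hydrogen. C8 bears one hydrogen and the ring oxygen. C1 and C5 lie between the two reacting ends, each with one hydrogen.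

What does the other partner bring? `C/[CH:6]=[CH:2]/C` is an alkene of four carbons, drawn trans. C6 and C2 are the two ends of its double bond, and each bears one methyl group and one hydrogen.

Which bonds are new on the product side? Two bonds form, C3-C6 and C8-C2. The first joins the ester-bearing ring carbon to one alkene carbon, and the second joins the oxygen-bearing ring carbon to the other.

Which double bonds are gone? C3-C5 drops to a single bond. C1-C8 drops to a single bond. C6-C2 drops to a single bond. C5-C1 rises to a double bond.

What molecule stands on the product side? `COC(=O)[C@:3]12[CH:5]=[CH:1][C@H:8](OC1=O)[C@H:2](C)[C@H:6]2C` is a bicyclic lactone. A six-membered carbon ring runs through C3, C5, C1, C8, C2 and C6, and the lactone carbonyl carbon and oxygen bridge C3 and C8. C3 has four carbon neighbours. C3, C8, C2 and C6 are drawn as stereocentres.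

Each reaction energy is taken between the separate, relaxed molecules of the two sides; one set of geometries, optimised at B3LYP-D3(BJ)/def2-SVP, serves both levels; the energies are electronic, in the gas phase. The reaction energy of this step is -27.8 kcal/mol at M06-2X/def2-TZVP, -32.0 kcal/mol at ωB97M-V/def2-TZVP: the reaction energy shifts by -4.2 kcal/mol. For this class (317 counted steps), the median shift is -4.1 kcal/mol and eight of ten fall between -4.7 kcal/mol and -3.5 kcal/mol; among those counted, this step lies inside that span. For a further step in this class, the reaction energy at ωB97M-V/def2-TZVP is estimated as the one at M06-2X/def2-TZVP less 4.1 kcal/mol, allowing 0.6 kcal/mol, as far as that span reaches from the median; the margin tells how well the one level can stand in for the other in this class, not how accurate either is. Worked on this step, -27.8 kcal/mol less 4.1 kcal/mol makes -31.9 kcal/mol, where ωB97M-V/def2-TZVP gives -32.0 kcal/mol; the difference, 0.1 kcal/mol, is inside the margin.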